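`FC(F)(F)c1cccc([C:8](/[CH:9]=[CH:6]\[CH3:2])=[O:1])c1`

Which bonds have to be made and broken? They are H2-O1 and H2-C2, and you read them from the labels in `FC(F)(F)c1cccc([C:8](/[CH:9]=[CH:6]\[CH3:2])=[O:1])c1>>FC(F)(F)c1cccc(/[C:8](=[CH:9]/[CH:6]=[CH2:2])[OH:1])c1`. The step drawn here, read from left to right, is a [1,5] sigmatropic shift of hydrogen from a methyl group, cis to the carbonyl group, to the oxygen of an enone or enal, giving a dienol.

What is the reactant? It is an aryl ketone. The carbonyl carbon C8 carries O1 through a double bond, and it also carries a benzene ring and the alkene carbon C9. That benzene ring bears a trifluoromethyl group meta to C8. C9 is double-bonded to C6, each of these two carbons carries one hydrogen, and C6 also carries the methyl carbon C2. As drawn, C8 and C2 stand cis across the C6-C9 double bond. C2 has three hydrogens, and H2 is one of them.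

Where does H2 go? In the reactant, O1 and C2 are joined through C8, C9 and C6, and H2 passes from one end of that chain to the other: H2-C2 breaks and H2-O1 forms.

What is new in the product, the dienol? C8-O1 drops to a single bond, C9-C8 rises to a double bond, C6-C9 drops to a single bond, and C2-C6 rises to a double bond. O1 now bears the former H2 as a hydroxyl group, C2 is a methylene end with two hydrogens, and across the C9-C8 double bond O1 stands cis to C6.

Both barriers start from the reactant at its lowest located minimum; B3LYP-D3(BJ)/def2-SVP, gas phase, is the level of geometries, harmonic frequencies and energies alike; in this class one molecule passes through the saddle point. To the electronic barrier is added the change in zero-point energy, the energy that a molecule's vibrations keep even at absolute zero. The electronic barrier of this step, 27.3 kcal/mol, becomes 24.6 kcal/mol with zero-point energy: the correction amounts to -2.7 kcal/mol. Four in five of 225 counted steps of the class show a correction from -2.8 kcal/mol to -2.5 kcal/mol, median -2.6 kcal/mol; this step's correction lies inside that range. Expect a further step's barrier with zero-point energy to be its electronic barrier less 2.6 kcal/mol, with a margin of 0.2 kcal/mol, as in at least four of five counted steps of the class. Checked on this step itself: 24.7 kcal/mol from the rule, 24.6 kcal/mol from the calculation, a distance of 0.1 kcal/mol, inside the margin.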